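`N/[C:3]([N:9]=[CH2:1])=[N:2]/[CH:5](N)N`

Let us put the bonds on the board. N9-H5 forms and C5-H5 breaks: one hydrogen leaves the carbon that carries two amino groups and ends up on the nitrogen of the methylene imine end. The starting molecule is `N/[C:3]([N:9]=[CH2:1])=[N:2]/[CH:5](N)N` and what we arrive at is `N[C:5](N)=[N:2][C:3](=[NH2+])[NH:9][CH2-:1]`.

Now we read the drawings around that hydrogen. C5-N2 rises to a double bond, and C3-N2 drops to a single bond. C1-N9 drops to a single bond as well, which leaves C1 drawn with a negative formal charge, while the amino group on C3 is drawn as an iminium with the positive one. A neutral chain turns into a chain with two separated formal charges.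

At the saddle point five of the six named atoms, H5, C5, N2, C3 and N9, form a ring, and C1 hangs outside it, attached to N9.

What do we want to know? How high is the climb for passing H5 across this ring, and what does the charge-separated product cost? And how do these answers read at each of the three levels we have at hand?

A word on bookkeeping comes next: barriers are counted from the minimum at the reactant end of the path; unless something else is named they are given in electronic energy, in the gas phase, at B3LYP-D3(BJ)/def2-SVP. All stationary points were optimised there, and the other two levels are single points on those structures.

For the geometry's own level the calculation finds a 37.1 kcal/mol barrier in electronic energy above the minimum at the reactant end of the path at B3LYP-D3(BJ)/def2-SVP in the gas phase. The step itself comes with a reaction energy of 13.5 kcal/mol in electronic energy between the minima at the two ends of the path at B3LYP-D3(BJ)/def2-SVP in the gas phase.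

We turn to the second level, where we get a 47.4 kcal/mol barrier in electronic energy above the minimum at the reactant end of the path at M06-2X/def2-TZVP//B3LYP-D3(BJ)/def2-SVP in the gas phase. Said as a shift, going from B3LYP-D3(BJ)/def2-SVP to M06-2X/def2-TZVP//B3LYP-D3(BJ)/def2-SVP, in electronic energy in the gas phase, raises the barrier, counted from the minimum at the reactant end of the path, by 10.3 kcal/mol. For the product end we read a reaction energy of 19.1 kcal/mol in electronic energy between the minima at the two ends of the path at M06-2X/def2-TZVP//B3LYP-D3(BJ)/def2-SVP in the gas phase.

Then the third level, which yields a 49.8 kcal/mol barrier in electronic energy above the minimum at the reactant end of the path at ωB97M-V/def2-TZVP//B3LYP-D3(BJ)/def2-SVP in the gas phase. Here going from B3LYP-D3(BJ)/def2-SVP to ωB97M-V/def2-TZVP//B3LYP-D3(BJ)/def2-SVP, in electronic energy in the gas phase, raises the barrier, counted from the minimum at the reactant end of the path, by 12.7 kcal/mol. The two ends of the path are separated by a reaction energy of 21.9 kcal/mol in electronic energy between the minima at the two ends of the path at ωB97M-V/def2-TZVP//B3LYP-D3(BJ)/def2-SVP in the gas phase.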